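`FC(F)(F)[C:2]#[N+:8][O-:1].C[C:4](C1CC1)=[S:6]>>C[C@@:4]1(C2CC2)[O:1][N:8]=[C:2](C(F)(F)F)[S:6]1`

`FC(F)(F)[C:2]#[N+:8][O-:1].CC[C:4](C)=[S:6]>>CC[C@:4]1(C)[O:1][N:8]=[C:2](C(F)(F)F)[S:6]1`

Taken from left to right as drawn, the one reaction is a 1,3-dipolar cycloaddition of a nitrile oxide to a thiocarbonyl group and so is the other.

The single change between the two structures lies in one group on C4: the cyclopropyl member carries a cyclopropyl ring there, the ethyl member an ethyl group. The left-hand side of each reaction holds two separate molecules. One is the nitrile oxide, with a trifluoromethyl group on C2, a triple bond between C2 and N8, a positive formal charge on N8 and a negative one on O1. The other is the thiocarbonyl compound, in which C4 is double-bonded to S6 and bears a methyl group beside the varied group. The right-hand side of each reaction is one uncharged molecule, with a ring of five atoms running C4, O1, N8, C2, S6 and back to C4. Two bonds form, C2-S6 and O1-C4. S6-C4 drops to a single bond, and C2-N8 is drawn double on the right. No bond drawn on the left is gone from the right. The varied group stands directly on C4, an atom whose bonds change, on both sides: on the left on the thiocarbonyl carbon, on the right on a ring carbon bonded to O1 and S6, with the group outside the ring. In the cyclopropyl member a carbon of the three-membered ring is joined to C4, in the ethyl member the methylene carbon; the remaining carbons of each group lie one bond beyond that atom.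

Lower means more negative or less positive, and a lower member is named only where the two differ by more than 1.0 kcal/mol; for both members the reaction energy is taken between the separate, relaxed molecules of the two sides, right-hand side less left-hand side; what is compared throughout is the electronic reaction energy at B3LYP-D3(BJ)/def2-SVP; reactants and products keep their gas-phase structures, and the solvent model is applied to these in a single-point calculation.

Taken in the gas phase, the reaction energy is -41.3 kcal/mol in the cyclopropyl member's case and -46.1 kcal/mol in the ethyl member's: the ethyl member is lower in reaction energy by 4.8 kcal/mol.

In a conductor-like polarizable continuum model of acetonitrile, -40.0 kcal/mol is computed as the reaction energy of the cyclopropyl member, -44.8 kcal/mol as that of the ethyl member; the two differ by 4.8 kcal/mol, with the ethyl member the lower.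

On paper, the ethyl member's reaction forwards and the cyclopropyl member's backwards add up to an exchange, whose energy is the ethyl member's reaction energy less the cyclopropyl member's.

Between the gas phase and the conductor-like model of acetonitrile the shifts in reaction energy are +1.3 kcal/mol for the cyclopropyl member, +1.3 kcal/mol for the ethyl member; the difference is -4.8 kcal/mol both times: unchanged to the tenth.

Within the class (83 counted pairs from 59 reactions), 0.2 kcal/mol is the median size of a difference's change, 2.1 kcal/mol that of a reaction energy's shift; in eight pairs out of ten the change is 0.9 kcal/mol or less; for the 55 pairs that can be ranked in the gas phase, the ranking in the conductor-like model of acetonitrile is the same in 53, reversed in none and too close to call in 2; this pair was itself counted.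

On a further pair from this class, take the difference in the conductor-like model of acetonitrile to be its value in the gas phase: within 0.9 kcal/mol of that value eight times out of ten; in 53 of the 55 ranked pairs the lower member stays the same; the 0.2 kcal/mol of a difference compares with 2.1 kcal/mol for a reaction energy on its own: at least double; what is measured is the change of medium, not the error of the continuum model.

The rule holds exactly here: the difference is the same to the tenth at both settings; the ethyl member stays the lower member, in the gas phase and in the conductor-like model of acetonitrile.

How often such an estimate holds was counted on some computed cases of the class; for further cases it may hold less often.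

On the same geometries the more reliable ωB97M-V/def2-TZVP gives gas-phase reaction energies of -49.5 kcal/mol for the cyclopropyl member and -53.6 kcal/mol for the ethyl member.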